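The diene `Cl[C:2]1=[CH:8][CH:9]=[CH:7]C1` is a five-membered ring of carbon atoms with a chlorine on C2, one end of its diene unit; the other end, C7, carries only hydrogen. The partner `[CH2:4]=[C:6](Cl)C(=O)OC` has a double bond between C6, which bears a chlorine and the methyl ester group, and the methylene carbon C4. In the step `Cl[C:2]1=[CH:8][CH:9]=[CH:7]C1.COC(=O)[C:6](Cl)=[CH2:4]>>COC(=O)[C@:6]1(Cl)[C@@:2]2(Cl)C[C@H:7]([CH:9]=[CH:8]2)[CH2:4]1` C2-C6 forms and C7-C4 forms. C2-C8, C9-C7 and C6-C4 each drop to a single bond, while C8-C9 rises to a double bond. The reacting atoms make up a ring of six atoms at the saddle point, whose shape is endo, with the ester carbonyl group s-cis to the C6-C4 double bond.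

The forecaster reasoned that the ester group and the chlorine on the alkene would help the addition. It reasoned that the locked shape of the cyclic diene should keep the cost of reaching the saddle point down. The joining of two carbons that each bear a chlorine was expected to push the barrier up somewhat against that of a plain acrylate. For the reaction energy the forecaster argued that trading two pi bonds for two sigma bonds should release much energy, and it thought that the neighbouring chlorines and the ester would take some of that release back.

One convention comes before any energy: what follows is electronic energy at ωB97M-V/def2-TZVP on geometries from B3LYP-D3(BJ)/def2-SVP in the gas phase wherever nothing else is named, with each barrier counted from the separated molecules. For this saddle point the calculation gives a barrier of 12.5 kcal/mol in electronic energy above the separated molecules at ωB97M-V/def2-TZVP//B3LYP-D3(BJ)/def2-SVP in the gas phase. On the height of the climb, the blind forecast of 14.5 kcal/mol for the barrier in electronic energy above the separated molecules at ωB97M-V/def2-TZVP//B3LYP-D3(BJ)/def2-SVP in the gas phase came out 2.0 kcal/mol too high, which counts as a hit. The product `COC(=O)[C@@]1(Cl)C[C@H]2C=C[C@]1(Cl)C2` lies at a reaction energy of -30.5 kcal/mol in electronic energy between the separate, relaxed molecules of the two sides at ωB97M-V/def2-TZVP//B3LYP-D3(BJ)/def2-SVP in the gas phase. The blind forecast of -31.0 kcal/mol for the reaction energy in electronic energy between the separate, relaxed molecules of the two sides at ωB97M-V/def2-TZVP//B3LYP-D3(BJ)/def2-SVP in the gas phase came out 0.5 kcal/mol too low, which counts as a hit.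

The same saddle point carries other numbers once the kind of energy changes. Zero-point energy is the vibrational energy that a molecule keeps even in its lowest vibrational state. With it included, the computed value is a barrier of 14.1 kcal/mol in electronic energy with zero-point energy above the separated molecules at ωB97M-V/def2-TZVP//B3LYP-D3(BJ)/def2-SVP in the gas phase. The enthalpy version is a barrier of 13.6 kcal/mol in enthalpy above the separated molecules at ωB97M-V/def2-TZVP//B3LYP-D3(BJ)/def2-SVP in the gas phase. Next comes a barrier of 27.8 kcal/mol in free energy (harmonic, 1 atm) above the separated molecules at ωB97M-V/def2-TZVP//B3LYP-D3(BJ)/def2-SVP in the gas phase. Treating the low modes differently leads to a barrier of 28.3 kcal/mol in free energy (low modes after Grimme, 1 atm) above the separated molecules at ωB97M-V/def2-TZVP//B3LYP-D3(BJ)/def2-SVP in the gas phase. A change of standard state yields a barrier of 25.9 kcal/mol in free energy (harmonic, 1 M) above the separated molecules at ωB97M-V/def2-TZVP//B3LYP-D3(BJ)/def2-SVP in the gas phase.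

The remaining choice is the starting point of the count. The two partners form a complex on their way to the saddle point, and from there the optimised structures give a barrier of 18.5 kcal/mol in electronic energy above the complex of the two partners at ωB97M-V/def2-TZVP//B3LYP-D3(BJ)/def2-SVP in the gas phase.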